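`C[C@:7]1(C2OCCO2)[CH2:4][C:8](=O)[O:2]1`

Which bonds are made and broken at C4, C7, C8 and O2? You read them off the drawing: `C[C@:7]1(C2OCCO2)[CH2:4][C:8](=O)[O:2]1>>C[C:7](C1OCCO1)=[CH2:4].O=[C:8]=[O:2]`. As drawn, from left to right, this step is a loss of carbon dioxide from a beta-lactone ([2+2] cycloreversion to an alkene). What do you have on the left? The molecule `C[C@:7]1(C2OCCO2)[CH2:4][C:8](=O)[O:2]1` holds a four-membered ring of C7, C4, C8 and O2. C8 carries a carbonyl oxygen and is bonded to O2, so the ring contains an ester group. C4 is a methylene carbon that joins C7 to C8. And C7, the stereocentre as drawn, carries a methyl group and a five-membered ring with two oxygens, attached through the ring carbon that stands between those oxygens. Now the bonds. C4-C8 breaks, and C7-O2 breaks. C4-C7 rises to a double bond, and O2-C8 rises to a double bond. What do you have on the right? You get two molecules. One is `O=[C:8]=[O:2]`, carbon dioxide, built from C8, O2 and the carbonyl oxygen. The other is the alkene `[CH2:4]=[C:7](C)C1OCCO1`, with C4 as its methylene end and C7 as its inner alkene carbon, which still carries the methyl group and the five-membered ring. Barriers are heights above the reactant at its lowest located minimum; one level serves throughout, B3LYP-D3(BJ)/def2-SVP, and the energies are electronic; the geometries are those optimised in the gas phase, and a solvent model enters by single-point energies on them. From the gas phase to a conductor-like polarizable continuum model of toluene this step's barrier goes from 34.8 kcal/mol to 33.6 kcal/mol, and the shift is -1.2 kcal/mol. Among the steps counted for the class, 172 in all, eight of ten shifts lie from -3.5 kcal/mol to -0.3 kcal/mol, around a median of -2.1 kcal/mol; this step is one of the counted; it lies within that span. As for a further step of this class, its barrier in the gas phase less 2.1 kcal/mol stands for the one in the conductor-like model of toluene, in most cases within 1.8 kcal/mol, the span's greatest distance from the median; the margin takes up the spread of the shift: how near a continuum model comes to a real solvent is another matter; at 1.8 kcal/mol the margin is over half of the median's 2.1 kcal/mol: the rule says which way the barrier shifts rather than how far. For the step at hand, 34.8 kcal/mol less 2.1 kcal/mol gives 32.7 kcal/mol, beside 33.6 kcal/mol computed in the conductor-like model of toluene, so that 0.9 kcal/mol lies between the two, inside the margin; without the 2.1 kcal/mol of the rule the gap is 1.2 kcal/mol.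

How often such an estimate holds was counted on some computed cases of the class; for further cases it may hold less often.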